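`C1CC1[C:1]#[N+:5][O-:7].C[C:8](C)=[N:9]CC#N`

Question: how high is the barrier of this step, and what does "the barrier" mean when one saddle point carries several numbers?

The bonds change in a ring of five atoms, C1, N5 and O7 of one molecule and C8 and N9 of the other, as drawn in `C1CC1[C:1]#[N+:5][O-:7].C[C:8](C)=[N:9]CC#N>>C[C:8]1(C)[O:7][N:5]=[C:1](C2CC2)[N:9]1CC#N`. The step drawn here, read from left to right, is a 1,3-dipolar cycloaddition of a nitrile oxide to an imine. C1 carries the cyclopropyl ring, C8 carries two methyl groups, and N9 carries the cyanomethyl group. C1-N9 and O7-C8 are the two new bonds, C1-N5 drops from a triple to a double bond, and N9-C8 drops to a single bond. How high does the saddle point lie above the two separated molecules? How does that height move with the kind of energy, with the level and with the medium?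

Unless something else is named, barriers are counted from the separated molecules and given in electronic energy, in the gas phase, at ωB97M-V/def2-TZVP//B3LYP-D3(BJ)/def2-SVP. In the calculation the saddle point carries a 9.4 kcal/mol barrier in electronic energy above the separated molecules at ωB97M-V/def2-TZVP//B3LYP-D3(BJ)/def2-SVP in the gas phase.

The kinds of energy come next. With the zero-point term the step has a 10.5 kcal/mol barrier in electronic energy with zero-point energy above the separated molecules at ωB97M-V/def2-TZVP//B3LYP-D3(BJ)/def2-SVP in the gas phase. Enthalpy puts it at a 9.9 kcal/mol barrier in enthalpy above the separated molecules at ωB97M-V/def2-TZVP//B3LYP-D3(BJ)/def2-SVP in the gas phase. The free energy of activation is the difference in Gibbs free energy between the saddle point and the separated reactants, at a chosen temperature and standard state. The harmonic treatment gives a 24.4 kcal/mol barrier in free energy (harmonic, 1 atm) above the separated molecules at ωB97M-V/def2-TZVP//B3LYP-D3(BJ)/def2-SVP in the gas phase. With low modes after Grimme the step has a 24.5 kcal/mol barrier in free energy (low modes after Grimme, 1 atm) above the separated molecules at ωB97M-V/def2-TZVP//B3LYP-D3(BJ)/def2-SVP in the gas phase. In the other standard state the harmonic treatment gives a 22.5 kcal/mol barrier in free energy (harmonic, 1 M) above the separated molecules at ωB97M-V/def2-TZVP//B3LYP-D3(BJ)/def2-SVP in the gas phase. The low-mode treatment there gives a 22.7 kcal/mol barrier in free energy (low modes after Grimme, 1 M) above the separated molecules at ωB97M-V/def2-TZVP//B3LYP-D3(BJ)/def2-SVP in the gas phase.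

The level of the geometry can be walked through in the same way. There, going from electronic energy to electronic energy with zero-point energy at B3LYP-D3(BJ)/def2-SVP in the gas phase raises the barrier, counted from the separated molecules, by 1.1 kcal/mol. Next, going from electronic energy to enthalpy at B3LYP-D3(BJ)/def2-SVP in the gas phase moves the barrier, counted from the separated molecules, by 0.5 kcal/mol: the two values count as about the same. For free energy, going from electronic energy to free energy (harmonic, 1 atm) at B3LYP-D3(BJ)/def2-SVP in the gas phase raises the barrier, counted from the separated molecules, by 15.0 kcal/mol. Likewise, going from electronic energy to free energy (low modes after Grimme, 1 atm) at B3LYP-D3(BJ)/def2-SVP in the gas phase raises the barrier, counted from the separated molecules, by 15.1 kcal/mol. In the other standard state, going from electronic energy to free energy (harmonic, 1 M) at B3LYP-D3(BJ)/def2-SVP in the gas phase raises the barrier, counted from the separated molecules, by 13.1 kcal/mol. The last of these comparisons is that going from electronic energy to free energy (low modes after Grimme, 1 M) at B3LYP-D3(BJ)/def2-SVP in the gas phase raises the barrier, counted from the separated molecules, by 13.3 kcal/mol.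

The structures now stay fixed and the level changes. One set of structures, the saddle point and the minima on both sides as optimised at B3LYP-D3(BJ)/def2-SVP, gives a barrier in electronic energy above the separated molecules in the gas phase of 4.7 kcal/mol at B3LYP-D3(BJ)/def2-SVP, 13.8 kcal/mol at B3LYP/6-31G(d), 10.0 kcal/mol at M06-2X/6-311+G(d,p), 10.5 kcal/mol at ωB97X-D/6-311+G(d,p) and 9.4 kcal/mol at ωB97M-V/def2-TZVP. Measured from the geometry's own level, going from B3LYP-D3(BJ)/def2-SVP to B3LYP/6-31G(d)//B3LYP-D3(BJ)/def2-SVP, in electronic energy in the gas phase, raises the barrier, counted from the separated molecules, by 9.1 kcal/mol. In the same comparison, going from B3LYP-D3(BJ)/def2-SVP to M06-2X/6-311+G(d,p)//B3LYP-D3(BJ)/def2-SVP, in electronic energy in the gas phase, raises the barrier, counted from the separated molecules, by 5.3 kcal/mol. Likewise, going from B3LYP-D3(BJ)/def2-SVP to ωB97X-D/6-311+G(d,p)//B3LYP-D3(BJ)/def2-SVP, in electronic energy in the gas phase, raises the barrier, counted from the separated molecules, by 5.8 kcal/mol.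

The medium comes last. At B3LYP-D3(BJ)/def2-SVP, in electronic energy, a conductor-like polarizable continuum model of toluene in place of the gas phase raises the barrier, counted from the separated molecules, by 1.4 kcal/mol. At B3LYP-D3(BJ)/def2-SVP, in electronic energy, the SMD (solvation model based on density) continuum model of toluene in place of the gas phase raises the barrier, counted from the separated molecules, by 2.6 kcal/mol. At B3LYP-D3(BJ)/def2-SVP, in electronic energy, a conductor-like polarizable continuum model of acetonitrile in place of the gas phase raises the barrier, counted from the separated molecules, by 2.5 kcal/mol. At B3LYP-D3(BJ)/def2-SVP, in electronic energy, the SMD (solvation model based on density) continuum model of acetonitrile in place of the gas phase raises the barrier, counted from the separated molecules, by 2.8 kcal/mol.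

Where does the step lead? The step has a -31.6 kcal/mol reaction energy in electronic energy between the minima at the two ends of the path at B3LYP-D3(BJ)/def2-SVP in the gas phase. It also has a -38.6 kcal/mol reaction energy in electronic energy between the minima at the two ends of the path at ωB97M-V/def2-TZVP//B3LYP-D3(BJ)/def2-SVP in the gas phase.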